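`Clc1ccccc1[N:1]=[N+:5]=[N-:6].C[C:9]1=[CH:7]C1>>C[C@:9]12C[C@H:7]1[N:6]=[N:5][N:1]2c1ccccc1Cl`

`CC(C)[N:1]=[N+:5]=[N-:6].C[C:9]1=[CH:7]C1>>CC(C)[N:1]1[N:5]=[N:6][C@@H:7]2C[C@:9]12C`

As drawn, from left to right, either reaction is a 1,3-dipolar cycloaddition of an azide to an alkene.

One group on N1 is the single change between the two structures: a 2-chlorophenyl group in the 2-chlorophenyl member, an isopropyl group in the isopropyl member. The 2-chlorophenyl group joins N1 through a benzene ring carbon, with chlorine on the neighbouring ring carbon. The isopropyl group joins N1 through its central carbon, which carries two methyl groups. The rest of each azide is the chain N1, N5, N6, drawn with a positive formal charge on N5 and a negative one on N6. The partner is the same in both: methylcyclopropene, a three-membered carbon ring with a double bond between C9 and C7, a methyl group on C9, a hydrogen on C7 and a methylene as the third ring atom. In both reactions two bonds form, N1-C9 and N6-C7, and no drawn bond breaks. C9-C7 drops to a single bond, and N1-N5 drops to a single bond. The changed group sits directly on N1, an atom that gains a bond. Each product has a five-membered ring of N1, N5, N6, C7 and C9, fused to the three-membered ring through C9-C7, with the methyl group still on C9.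

Two barriers that lie 1.0 kcal/mol or less apart count as too close to call; both members' barriers are counted from the separated molecules; the barriers are told in electronic energy, in the gas phase; both levels are asked on one set of geometries, optimised at B3LYP-D3(BJ)/def2-SVP. The 2-chlorophenyl member comes to a barrier of 7.9 kcal/mol at B3LYP-D3(BJ)/def2-SVP, the isopropyl member to one of 9.5 kcal/mol; the gap is 1.6 kcal/mol, and the lower barrier is the 2-chlorophenyl member's. At ωB97M-V/def2-TZVP the barrier is 12.7 kcal/mol for the 2-chlorophenyl member and 15.2 kcal/mol for the isopropyl member; the 2-chlorophenyl member's is the lower by 2.5 kcal/mol. From B3LYP-D3(BJ)/def2-SVP to ωB97M-V/def2-TZVP the 2-chlorophenyl member's barrier moves by +4.8 kcal/mol and the isopropyl member's by +5.7 kcal/mol; taken as the isopropyl member's barrier less the 2-chlorophenyl member's, the gap is +1.6 kcal/mol at B3LYP-D3(BJ)/def2-SVP and +2.5 kcal/mol at ωB97M-V/def2-TZVP, a move of 0.9 kcal/mol. Across 490 counted pairs of 505 reactions in this class, the median size of a barrier's move is 6.2 kcal/mol, that of a gap's move 0.4 kcal/mol; 0.8 kcal/mol or less holds for eight of ten gaps; 278 of the pairs have a gap that is called at B3LYP-D3(BJ)/def2-SVP: at ωB97M-V/def2-TZVP the order is kept in 240 of these, turned round in none and too close to call in 38; this pair is one of those counted. Should a further pair of this class come up, what the gap is at B3LYP-D3(BJ)/def2-SVP serves as the estimate at ωB97M-V/def2-TZVP, and 0.8 kcal/mol is what eight of ten keep within; a barrier by itself moves by 6.2 kcal/mol in the median, at least twice as far as a gap (0.4 kcal/mol); none of these numbers says how accurate either level is. This pair's gap moves by 0.9 kcal/mol, beyond the 0.8 kcal/mol that eight of ten keep; and the order stands: the lower barrier is the 2-chlorophenyl member's at B3LYP-D3(BJ)/def2-SVP and at ωB97M-V/def2-TZVP.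

How often such an estimate holds was counted on some computed cases of the class; for further cases it may hold less often.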